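`O=[C:3]=[CH:1]Br.COc1ccccc1[CH:2]=[O:9]>>COc1ccccc1[C@@H:2]1[C@@H:1](Br)[C:3](=O)[O:9]1`

`O=[C:3]=[CH:1]Br.FC(F)[CH:2]=[O:9]>>O=[C:3]1[C@H:1](Br)[C@@H:2](C(F)F)[O:9]1`

One class holds both reactions shown: taken from left to right as drawn, either one is a [2+2] cycloaddition of a ketene with a carbonyl compound to a beta-lactone.

The 2-methoxyphenyl member and the difluoromethyl member share one partner on the left-hand side: the ketene, with bromine on C1 and a doubly bonded oxygen on C3. The other molecule on that side is in each case an aldehyde, whose carbonyl unit consists of C2 and O9. The right-hand side of each reaction is one molecule, a beta-lactone with a four-membered ring. Its ring atoms, in sequence, are C1, C2, O9 and C3. That ring holds two bonds absent from the left-hand side: C1-C2 forms and C3-O9 forms. Two double bonds are gone: C1-C3 drops to a single bond, and C2-O9 drops to a single bond. The one group that is changed sits directly on C2, an atom whose bonds change, on both sides of each reaction. In the 2-methoxyphenyl member, C2 bears a benzene ring, and the methoxy group stands on the ring carbon next to the one bonded to C2. In the difluoromethyl member, C2 bears a carbon with two fluorines and one hydrogen. On the left-hand side the group is attached to the aldehyde carbon; on the right-hand side it is attached to a lactone ring atom bonded to C1 and O9.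

Which member has the lower, that is the more negative, reaction energy is said only for differences above 1.0 kcal/mol; neither the kind of energy nor the medium changes: each number is an electronic reaction energy in the gas phase; either member's reaction energy is a difference between the separate, relaxed molecules of the two sides: right-hand side less left-hand side; the four numbers rest on the structures optimised at B3LYP-D3(BJ)/def2-SVP.

At B3LYP/def2-SVP the reaction energy of the 2-methoxyphenyl member is -27.3 kcal/mol and that of the difluoromethyl member -35.7 kcal/mol: a difference of 8.4 kcal/mol, and the difluoromethyl member lies lower.

Taken at B3LYP-D3(BJ)/def2-SVP, the reaction energy is -33.6 kcal/mol in the 2-methoxyphenyl member's case and -40.4 kcal/mol in the difluoromethyl member's; the two differ by 6.8 kcal/mol, with the difluoromethyl member the lower.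

Subtracting the 2-methoxyphenyl member's reaction energy from the difluoromethyl member's gives the energy of a formal exchange: the difluoromethyl member's reaction forwards, the 2-methoxyphenyl member's backwards.

The step from B3LYP/def2-SVP to B3LYP-D3(BJ)/def2-SVP changes the reaction energy of the 2-methoxyphenyl member by -6.3 kcal/mol and that of the difluoromethyl member by -4.7 kcal/mol: the difference goes from -8.4 kcal/mol to -6.8 kcal/mol, a change of 1.6 kcal/mol.

Within the class (461 counted pairs from 357 reactions), this change of level shifts a reaction energy by 5.4 kcal/mol and the difference within a pair by 0.9 kcal/mol, median sizes; in eight pairs out of ten the difference changes by at most 1.5 kcal/mol; ranking is possible at B3LYP/def2-SVP for 396 pairs: at B3LYP-D3(BJ)/def2-SVP the ranking comes out the same in 379, opposite in none, too close to call in 17; this pair was itself counted.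

For one more pair from the class, the difference at B3LYP-D3(BJ)/def2-SVP can be put equal to the one at B3LYP/def2-SVP, a rule that is off by 1.5 kcal/mol or less eight times out of ten; in 379 of the 396 ranked pairs the lower member stays the same; single reaction energies are shifted at least twice as much, 5.4 kcal/mol against 0.9 kcal/mol in the median; what is measured is the change of level, not the error of either level.

This pair: a change of 1.6 kcal/mol in the difference, outside the 1.5 kcal/mol that covers eight pairs in ten; at B3LYP/def2-SVP as at B3LYP-D3(BJ)/def2-SVP, the lower reaction energy belongs to the difluoromethyl member.

How often such an estimate holds was counted on some computed cases of the class; for further cases it may hold less often.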